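`CC(=O)C(C)(C)[c:7]1[n:1][s:8][c:6](=O)[o:3]1>>CC(=O)C(C)(C)[C:7]#[N+:1][S-:8].O=[C:6]=[O:3]`

`CC(=O)OCC(C)(C)[c:7]1[n:1][s:8][c:6](=O)[o:3]1>>CC(=O)OCC(C)(C)[C:7]#[N+:1][S-:8].O=[C:6]=[O:3]`

Read from left to right, both reactions drawn here are of one class: each is a loss of carbon dioxide from a 1,3,4-oxathiazol-2-one to a nitrile sulfide.

The acetyl member and the acetoxymethyl member differ in one group, named in each case by the member's name. In the acetyl member, the ketone carbonyl carbon of that group is bonded directly to a carbon that also bears two methyl groups. In the acetoxymethyl member, the same carbon bears a methylene group, and the oxygen on that methylene is the alkoxy oxygen of an acetate ester. The changed group sits on this carbon, next to the reacting atom C7, and on no reacting atom itself.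

Each reactant holds a five-membered ring with one nitrogen, one sulfur, one oxygen and two carbons. Around the ring, C7 is bonded to N1 and O3, N1 to S8, and S8 to C6, while C6 closes the ring through O3 and carries a carbonyl oxygen outside it. In both reactions, C7-O3 and S8-C6 break. C6-O3 rises to a double bond, and C7-N1 is drawn as a triple bond in the product. One product is the nitrile sulfide, an open chain of C7, N1 and S8 with a formal positive charge on N1 and a formal negative charge on S8. The other product is carbon dioxide, made up of C6, O3 and the former carbonyl oxygen.

Both members' barriers are counted from the reactant at its lowest located minimum; the energies in both media rest on the geometries optimised in the gas phase; no lower barrier is named where the two lie within 1.0 kcal/mol; the numbers compared are electronic energies at B3LYP-D3(BJ)/def2-SVP. The acetyl member's barrier stands at 32.1 kcal/mol and the acetoxymethyl member's at 34.4 kcal/mol in the gas phase; between the two lies a gap of 2.3 kcal/mol, the acetyl member being the lower. In a conductor-like polarizable continuum model of acetonitrile the calculation gives 30.5 kcal/mol for the acetyl member and 32.5 kcal/mol for the acetoxymethyl member; the gap is 2.0 kcal/mol, and the lower barrier is the acetyl member's. The acetyl member's barrier moves by -1.6 kcal/mol from the gas phase to the conductor-like model of acetonitrile, the acetoxymethyl member's by -1.9 kcal/mol; the acetoxymethyl member's barrier less the acetyl member's makes a gap of +2.3 kcal/mol before the change and of +2.0 kcal/mol after, a move of 0.3 kcal/mol. Over 189 counted pairs, made of 157 reactions of this class, 1.1 kcal/mol is the median size of a barrier's move and 0.5 kcal/mol that of a gap's; eight of ten gaps move by 1.3 kcal/mol or less; the order that is called in the gas phase, in 73 pairs, stands in the conductor-like model of acetonitrile in 51, is turned round in none and is too close to call in 22; this pair is among those counted. Should a further pair of this class come up, the gap in the conductor-like model of acetonitrile is estimated as the gap in the gas phase, plus or minus 1.3 kcal/mol in eight cases of ten; a single barrier is another matter: its median move, 1.1 kcal/mol, is at least twice the gap's, 0.5 kcal/mol; these numbers leave aside how near the continuum model comes to the truth. The gap of this pair moves by 0.3 kcal/mol, which lies within the 1.3 kcal/mol that covers eight cases of ten; the acetyl member has the lower barrier in the gas phase and in the conductor-like model of acetonitrile alike: the order holds.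

How often such an estimate holds was counted on some computed cases of the class; for further cases it may hold less often.

B3LYP-D3(BJ)/def2-SVP puts the gas-phase barriers too low: on the same geometries ωB97M-V/def2-TZVP gives 38.8 kcal/mol for the acetyl member and 41.8 kcal/mol for the acetoxymethyl member.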